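Which bonds have to be made and broken in `c1cc([C:3]2=[CH:4][CH2:10][CH:7]=[CH:8][CH2:5]2)ccn1>>c1cc(-[c:3]2[cH:5][cH:8][cH:7][cH:10][cH:4]2)ccn1.[H][H]`? H5-H10 forms; H5-C5 breaks, and C10-H10 breaks. C5 and C10 belong to one six-membered ring, with two ring atoms between them on either side, and C3, next to C5, carries the ring that holds the nitrogen. The reactant has C4-C3 and C8-C7 as its double bonds; the product draws all six bonds of that ring alike. As drawn, from left to right, this step is a loss of dihydrogen from a cyclohexa-1,4-diene to an arene.

What has to be known before a barrier means anything? First, where its structures come from. The saddle point and the minima on both sides were optimised at B3LYP-D3(BJ)/def2-SVP in gas phase, and every other level here is a single point on those geometries. Energies are given in electronic energy at B3LYP-D3(BJ)/def2-SVP in the gas phase, unless something else is named, and a barrier is counted from the reactant at its lowest located minimum. How far, then, does the barrier differ from level to level, and in which direction? Does the shift keep one sign at every level? Does the reaction energy keep its sign as well?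

Begin with a change of basis set alone. Set against B3LYP-D3(BJ)/def2-SVP, B3LYP-D3(BJ)/6-31G(d)//B3LYP-D3(BJ)/def2-SVP raises the barrier, counted from the reactant at its lowest located minimum, by 2.5 kcal/mol, both in electronic energy in the gas phase. Now take a different functional, with a different basis set as well. Set against B3LYP-D3(BJ)/def2-SVP, ωB97X-D/6-311+G(d,p)//B3LYP-D3(BJ)/def2-SVP raises the barrier, counted from the reactant at its lowest located minimum, by 4.9 kcal/mol, both in electronic energy in the gas phase. Keep that functional and change the basis set once again. Set against B3LYP-D3(BJ)/def2-SVP, ωB97X-D/def2-TZVP//B3LYP-D3(BJ)/def2-SVP raises the barrier, counted from the reactant at its lowest located minimum, by 4.9 kcal/mol, both in electronic energy in the gas phase. Now keep that basis set and change the functional. Set against B3LYP-D3(BJ)/def2-SVP, ωB97M-V/def2-TZVP//B3LYP-D3(BJ)/def2-SVP raises the barrier, counted from the reactant at its lowest located minimum, by 3.2 kcal/mol, both in electronic energy in the gas phase.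

A shift is only a difference; what are the barriers themselves, taken in the same order? The count starts with a barrier in electronic energy above the reactant at its lowest located minimum at B3LYP-D3(BJ)/def2-SVP in the gas phase that comes to 46.2 kcal/mol. Next stands a barrier in electronic energy above the reactant at its lowest located minimum at B3LYP-D3(BJ)/6-31G(d)//B3LYP-D3(BJ)/def2-SVP in the gas phase that comes to 48.7 kcal/mol. Then the calculation brings a barrier in electronic energy above the reactant at its lowest located minimum at ωB97X-D/6-311+G(d,p)//B3LYP-D3(BJ)/def2-SVP in the gas phase that comes to 51.1 kcal/mol. After that comes a barrier in electronic energy above the reactant at its lowest located minimum at ωB97X-D/def2-TZVP//B3LYP-D3(BJ)/def2-SVP in the gas phase that comes to 51.1 kcal/mol. The last entry is a barrier in electronic energy above the reactant at its lowest located minimum at ωB97M-V/def2-TZVP//B3LYP-D3(BJ)/def2-SVP in the gas phase that comes to 49.4 kcal/mol.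

Where does the step end, measured against its start? That question sets the reactant against the two products, each taken as a molecule on its own. In the same order, the first entry is a reaction energy in electronic energy between the separate, relaxed molecules of the two sides at B3LYP-D3(BJ)/def2-SVP in the gas phase that comes to -1.5 kcal/mol. Next stands a reaction energy in electronic energy between the separate, relaxed molecules of the two sides at B3LYP-D3(BJ)/6-31G(d)//B3LYP-D3(BJ)/def2-SVP in the gas phase that comes to -1.9 kcal/mol. Then comes a reaction energy in electronic energy between the separate, relaxed molecules of the two sides at ωB97X-D/6-311+G(d,p)//B3LYP-D3(BJ)/def2-SVP in the gas phase that comes to 1.8 kcal/mol. After that the calculation brings a reaction energy in electronic energy between the separate, relaxed molecules of the two sides at ωB97X-D/def2-TZVP//B3LYP-D3(BJ)/def2-SVP in the gas phase that comes to 1.3 kcal/mol. The last entry is a reaction energy in electronic energy between the separate, relaxed molecules of the two sides at ωB97M-V/def2-TZVP//B3LYP-D3(BJ)/def2-SVP in the gas phase that comes to 0.8 kcal/mol.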